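The forecaster saw two molecules and thought of one atom at once, the oxygen of the sulfine. I write the step down as drawn: `CC(C)/[CH:8]=[S+:5]/[O-:1].C[C:6](C(=O)C(F)(F)F)=[CH2:9]>>CC(C)[C@@H:8]1[S:5][O:1][CH2:9][C@:6]1(C)C(=O)C(F)(F)F`

The step drawn here, read from left to right, is a 1,3-dipolar cycloaddition of a sulfine (a thiocarbonyl oxide) to an alkene. Partner A is `CC(C)/[CH:8]=[S+:5]/[O-:1]`, which bears O1, S5 and C8, and partner B is `[CH2:9]=[C:6](C)C(=O)C(F)(F)F`, which bears C6 and C9.

I read the atoms one by one. O1, S5 and C8 make a chain of three atoms in partner A. O1 carries the formal negative charge and S5 the formal positive charge. C8 is double-bonded to S5 and carries the isopropyl group. Partner B has a double bond between C6 and C9. C9 is the methylene end. C6 carries a methyl group and the trifluoroacetyl group. Two bonds form: C8-C6 and O1-C9. C8-S5 and C6-C9 each drop to a single bond. The ring of the product has five atoms: C8, S5, O1, C9 and C6.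

Now I follow the forecaster's reasoning one step at a time. The forecaster reasoned that the trifluoroacetyl group would draw electron density from both alkene carbons. It reasoned that C9 should be the electrophilic end. The forecaster judged the sulfine oxygen to be the most nucleophilic atom of the dipole. So O1 should reach toward C9, and that bond should be well along at the transition state. C8-C6 should stay long. The forecaster argued that C6 would become a quaternary center beside a methyl and the trifluoroacetyl group. It argued that the isopropyl group on C8 and the weaker donor character of the sulfine carbon would keep that distance long. The forecaster expected this pair to react readily. The cost should come mostly from building the quaternary center and from distorting the dipole out of planarity. The forecaster concluded that with O1-C9 partly formed and C8-C6 still long the transition state would sit in the middle of the path.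

That is the forecast. I go to the calculation. The optimised structure has a single imaginary frequency of 415i cm-1. I start with the carbon end of the ring, where the structure shows a C8-C6 distance of 2.68 Å at the transition state. The forecast of 2.45 Å for C8-C6 came out 0.23 Å too short. I move to the oxygen end, where the structure shows an O1-C9 distance of 1.81 Å. The forecast of 2.05 Å for O1-C9 came out 0.24 Å too long. My yardstick is a C8-C6 distance of 1.56 Å at the product end of the path and an O1-C9 distance of 1.41 Å.

I turn from lengths to the electrons. The bond orders are of Wiberg's kind, in the IAO basis and the charges are IAO charges, at B3LYP-D3(BJ)/def2-SVP. In the saddle structure I count C8-C6 with a bond order of 0.18 at the transition state and O1-C9 with a bond order of 0.53. The bonds that the partners bring along stand as C8-S5 with a bond order of 1.47, C6-C9 with a bond order of 1.32 and S5-O1 with a bond order of 1.07. C8-C6 has made 18% of its change in bond order, and O1-C9 has made 52% of its change in bond order. On average the two forming bonds stand at 35% of their change in bond order. The blind forecast that the transition state would be central does not hold: this is an early transition state. Along the path the bonds change in one stage. Along the path C8-C6 lags behind O1-C9. C8-C6 makes up 12% of the stretching of the two forming bonds in the imaginary mode, and O1-C9 makes up 88% of the stretching of the two forming bonds in the imaginary mode.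

Which partner gives and which takes? Partner A has given up 0.14 e of charge at the transition state, and partner B has taken up 0.14 e of charge at the transition state.

Now I price the step. Energies are given in electronic energy with zero-point energy at ωB97M-V/def2-TZVP//B3LYP-D3(BJ)/def2-SVP in the gas phase, unless something else is named, and a barrier is counted from the complex of the two partners. The bill opens with 8.4 kcal/mol of electronic energy to distort partner A into its transition-state shape at B3LYP-D3(BJ)/def2-SVP in the gas phase. It goes on with 14.0 kcal/mol of electronic energy to distort partner B into its transition-state shape at B3LYP-D3(BJ)/def2-SVP in the gas phase. Against those two items stands an electronic interaction energy of -21.9 kcal/mol between the two distorted partners at the transition state at B3LYP-D3(BJ)/def2-SVP in the gas phase. The step as a whole carries a -22.5 kcal/mol reaction energy in electronic energy with zero-point energy between the minima at the two ends of the path at ωB97M-V/def2-TZVP//B3LYP-D3(BJ)/def2-SVP in the gas phase. The last number I need is a barrier of 17.4 kcal/mol in electronic energy with zero-point energy above the complex of the two partners at ωB97M-V/def2-TZVP//B3LYP-D3(BJ)/def2-SVP in the gas phase. The blind forecast of 17.0 kcal/mol for the barrier in electronic energy with zero-point energy above the complex of the two partners at ωB97M-V/def2-TZVP//B3LYP-D3(BJ)/def2-SVP in the gas phase came out 0.4 kcal/mol too low, which counts as a hit.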